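What sits on the reacting atoms in `FC(c1ccc(cc1)C(Nc1n[nH][c:2](c1NC(=O)c1ccc(cc1)C(F)(F)F)[O-:7])=O)(F)F.c1cc(ccc1F)[CH2:5][Br:8]>>O=C(c1ccc(cc1)C(F)(F)F)Nc1[c:2]([nH]nc1NC(=O)c1ccc(cc1)C(F)(F)F)[O:7][CH2:5]c1ccc(cc1)F.[Br-:8]`? In the substrate, O7 carries the formal negative charge and is bonded to C2, a carbon of a five-membered ring with two adjacent nitrogens. One neighbour of C2 is the ring nitrogen bearing hydrogen, and the other is a ring carbon bearing an amide nitrogen. The remaining ring carbon bears a second amide nitrogen, and each amide ends in a phenyl ring with a trifluoromethyl group. In the fluorobenzyl bromide, C5 is a methylene carbon holding Br8 and a ring that carries fluorine para to C5.

The change drawn is an SN2 attack on an alkyl halide by an aryloxide.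

Which bonds have to change? O7-C5 forms, and C5-Br8 breaks.

What would one expect from these structures alone? The forecaster reasoned that the charge on O7 would spread into the ring, and that the two amide groups would draw density further away. It reasoned that the neighbouring amide hydrogen would bond to O7 in the reactants, and that this contact would have to be partly given up. The forecaster expected all this to raise the barrier. The forecaster argued that the benzylic carbon and the good leaving group would work against that. The forecaster pictured both partial bonds as long, since a benzylic system should give a loose geometry.

How far apart are the reacting atoms at the transition state? The reactant has a C5-Br8 separation of 1.98 Å at the path's start, and the saddle point has 2.04 Å for O7-C5 and 2.47 Å for C5-Br8 in the transition state. The product has O7-C5 measuring 1.46 Å at the path's product end. For the forming bond, the blind forecast of 2.03 Å for O7-C5 in the transition structure was 0.01 Å too short. The guess of 2.35 Å for C5-Br8 was 0.12 Å too short.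

What angle do the three reacting atoms make? The computed structure shows O7-C5-Br8 at 165° in the transition structure.

Wiberg bond orders and charges come from GFN2-xTB. How much bonding is there between these atoms at the saddle point? The computation finds an O7-C5 bond order of 0.28 at the saddle point and a C5-Br8 bond order of 0.49. The bond from the ring to the attacking oxygen carries a C2-O7 bond order of 1.33.

Which way does charge flow between the partners? The substrate has given up charge at the transition state, and the fluorobenzyl bromide has taken up charge at the saddle point.

How high does the barrier lie? The geometries and energies were computed with OrbMol v2, which is a neural network potential. Values are gas-phase electronic energy, measured from the complex of the two partners, unless said otherwise. The step faces a 17.7 kcal/mol barrier. The blind guess of 12.0 kcal/mol for the barrier lay 5.7 kcal/mol too low. One initial conformer underlies the barrier. The potential imitates ωB97M-V with def2-TZVPD.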